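What can be read off the drawing alone? The reactant `C[C:8](=[CH2:9])/[CH:1]=[CH:3]/C` is an open chain of four reacting carbons, C9, C8, C1 and C3. C9 is a terminal methylene end. C8 bears a methyl group, C1 bears only a hydrogen, and C3 carries the other methyl group. The product `C[C:8]1=[CH:1][CH:3](C)[CH2:9]1` is a four-membered ring that keeps both methyl groups where they were.

Which bonds must change to get from one drawing to the other? C3-C9 forms and joins the two ends of the chain. C8-C9 drops to a single bond. C8-C1 rises to a double bond. C1-C3 drops to a single bond. No bond breaks.

What would somebody say who had only these drawings? The forecaster reasoned that the ring would close through one cyclic transition state with no intermediate, so the path should run in one stage. It reasoned that the small ring should lie above the open diene in energy, so the transition state would come late. The forecaster thought that the two methyl groups should change the character of the step only slightly. It expected the climb to be among the costlier ones for a pericyclic step.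

A sceptic wants conventions fixed ahead of any number. For the energies, barriers are counted from the minimum at the reactant end of the path; unless something else is named they are given in electronic energy, in the gas phase, at B3LYP-D3(BJ)/def2-SVP. For the bonds, bond orders are Wiberg bond orders in the IAO basis.

Now the path can be followed from the reactant end, with the eye on the gap between the two chain ends. Where do these atoms stand near the middle of the stretch, and what has been paid there? In the calculation, at 51% of the stretch of the path in which the bonds change the electronic energy at B3LYP-D3(BJ)/def2-SVP in the gas phase is 42.1 kcal/mol above the minimum at the reactant end of the path, with C3-C9 at 2.21 Å (bond order 0.52).

Where does the top lie? According to the computed path, the transition state comes at 56% of the stretch of the path in which the bonds change. On the matter of position, the blind forecast that the transition state would be late does not hold: judged by how far the bond changes have come, the transition state is central.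

How high is that top? The path's own summit corresponds to a barrier in electronic energy above the minimum at the reactant end of the path at B3LYP-D3(BJ)/def2-SVP in the gas phase that comes to 42.5 kcal/mol. Does a second functional on the same geometry tell something else? It yields a barrier in electronic energy above the minimum at the reactant end of the path at ωB97M-V/def2-TZVP//B3LYP-D3(BJ)/def2-SVP in the gas phase that comes to 42.8 kcal/mol. The blind forecast of 42.0 kcal/mol for the barrier in electronic energy above the minimum at the reactant end of the path at B3LYP-D3(BJ)/def2-SVP in the gas phase lies 0.5 kcal/mol under the calculated value and counts as a hit.

What remains to be checked is the product side, again through the new ring bond. Close to the end of the stretch, at 98% of the stretch of the path in which the bonds change the electronic energy at B3LYP-D3(BJ)/def2-SVP in the gas phase is 24.3 kcal/mol above the minimum at the reactant end of the path, with C3-C9 at 1.78 Å (bond order 0.92).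

Is there any pause between the two ends of the path? Regarding its shape, the blind forecast that the path would run in one stage holds: the path has a single stage.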